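At the reactant end of the path the reacting part of the molecule is one open chain, and each of the carbons that react is still a carbon of a double bond. The step as drawn is `c1coc([C:2](/[CH:4]=[CH:9]/COC[CH:5]=[CH2:8])=[CH2:6])n1>>c1coc([C:2]2=[CH:4][C@@H:9]3COC[C@H:5]3[CH2:8][CH2:6]2)n1`. The step drawn here, read from left to right, is an intramolecular Diels-Alder reaction.

Read the reactant from the oxazole ring outward. That ring hangs on C2 through its carbon between nitrogen and oxygen. C2 carries a double bond to the terminal methylene carbon C6 and a single bond to C4, and C4 is double-bonded to C9: the four carbons C6, C2, C4 and C9 make up the diene. From C9 a tether runs through a methylene group, the ether oxygen and a second methylene group to C5, and C5 is double-bonded to the terminal carbon C8.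

Two bonds form, C9-C5 and C6-C8. C4-C2 rises to a double bond. C9-C4, C2-C6 and C5-C8 each drop to a single bond. The oxygen and the two methylene groups of the tether keep their bonds, and the oxazole ring stands on C2 on both sides of the arrow. The product as drawn holds a six-membered carbocycle fused to a five-membered ring that contains the oxygen.

Energies and bond orders now enter. The setting, unless another is named: electronic energy, B3LYP-D3(BJ)/def2-SVP, the gas phase, with a barrier measured from the minimum at the reactant end of the path. Bond orders are Wiberg bond orders in the IAO basis. The atoms to watch are the carbons of the two new bonds, C9 with C5 and C6 with C8. For these four carbons, at 27% of the stretch of the path in which the bonds change, the electronic energy at B3LYP-D3(BJ)/def2-SVP in the gas phase is 13.2 kcal/mol above the minimum at the reactant end of the path, with C9-C5 at 2.42 Å (bond order 0.14), C6-C8 at 2.50 Å (0.16).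

Where does the transition state lie? The transition state lies at 44% of the stretch of the path in which the bonds change. Its ring fusion is trans.

How high is that saddle point? The calculation gives a barrier of 15.7 kcal/mol in electronic energy above the minimum at the reactant end of the path at B3LYP-D3(BJ)/def2-SVP in the gas phase. Beside it stands a barrier of 20.5 kcal/mol in electronic energy above the minimum at the reactant end of the path at ωB97M-V/def2-TZVP//B3LYP-D3(BJ)/def2-SVP in the gas phase.

Is the transition state early or late? At the transition state the two forming bonds stand, on average, at 32% of their change in bond order; under 40% counts as early and over 60% as late, so it is early; the per cent of the stretch measures something else, the place on the way. The path has a single stage.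

Then come C9, C5, C6 and C8 once more: at 50% of the stretch of the path in which the bonds change, the electronic energy at B3LYP-D3(BJ)/def2-SVP in the gas phase is 15.1 kcal/mol above the minimum at the reactant end of the path, with C9-C5 at 2.19 Å (bond order 0.38), C6-C8 at 2.20 Å (0.46). The path goes on beyond the point at 50% of that stretch: the energy there is still 56.0 kcal/mol above the minimum at the product end of the path. The step carries a -40.9 kcal/mol reaction energy in electronic energy between the minima at the two ends of the path at B3LYP-D3(BJ)/def2-SVP in the gas phase.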